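The question: how high is the barrier of this step at each level of theory, and how far does each number lie from that of the level at which the geometries were found?

In `O=[C:6]=[C:9](F)F`, C6 carries the oxygen and C9 carries the two fluorine atoms. In `FC[C:8]#[CH:2]`, C8 carries the fluoromethyl group and C2 carries a hydrogen atom. The whole step is `O=[C:6]=[C:9](F)F.FC[C:8]#[CH:2]>>O=[C:6]1[C:9](F)(F)[CH:2]=[C:8]1CF`.

Two bonds form, C9-C2 and C6-C8, and a ring of four carbon atoms closes. C9-C6 drops to a single bond. C8-C2, a triple bond on the left, is the double bond of the ring on the right. The oxygen stays on C6, the fluorine atoms stay on C9, and the fluoromethyl group stays on C8. The step drawn here, read from left to right, is a [2+2] cycloaddition of a ketene with an alkyne to a cyclobutenone.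

Two questions are open. What barrier does the level of the geometries give, and what do the other levels give on the same structures? The saddle point and the minima on both sides were optimised at B3LYP-D3(BJ)/def2-SVP, and every other level named here is a single point on those geometries.

Unless something else is named, barriers are counted from the separated molecules and given in electronic energy, in the gas phase, at B3LYP-D3(BJ)/def2-SVP. For this step the optimised saddle point lies at a 4.5 kcal/mol barrier in electronic energy above the separated molecules at B3LYP-D3(BJ)/def2-SVP in the gas phase. The first single point brings a 9.2 kcal/mol barrier in electronic energy above the separated molecules at M06-2X/def2-TZVP//B3LYP-D3(BJ)/def2-SVP in the gas phase. A further single point yields a 9.3 kcal/mol barrier in electronic energy above the separated molecules at ωB97M-V/def2-TZVP//B3LYP-D3(BJ)/def2-SVP in the gas phase. Two levels remain, with one functional and two basis sets. One of them yields a 9.3 kcal/mol barrier in electronic energy above the separated molecules at ωB97X-D/6-311+G(d,p)//B3LYP-D3(BJ)/def2-SVP in the gas phase. The other brings a 10.3 kcal/mol barrier in electronic energy above the separated molecules at ωB97X-D/def2-TZVP//B3LYP-D3(BJ)/def2-SVP in the gas phase.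

How do the two sides of the drawn equation stand to each other, with the ring on the right? The optimised minima give a reaction energy that comes to -74.4 kcal/mol in electronic energy between the separate, relaxed molecules of the two sides at B3LYP-D3(BJ)/def2-SVP in the gas phase. Next stands a reaction energy that comes to -70.8 kcal/mol in electronic energy between the separate, relaxed molecules of the two sides at M06-2X/def2-TZVP//B3LYP-D3(BJ)/def2-SVP in the gas phase. Then comes a reaction energy that comes to -74.1 kcal/mol in electronic energy between the separate, relaxed molecules of the two sides at ωB97M-V/def2-TZVP//B3LYP-D3(BJ)/def2-SVP in the gas phase. The pair of levels with one functional opens with a reaction energy that comes to -76.0 kcal/mol in electronic energy between the separate, relaxed molecules of the two sides at ωB97X-D/6-311+G(d,p)//B3LYP-D3(BJ)/def2-SVP in the gas phase. It closes with a reaction energy that comes to -74.4 kcal/mol in electronic energy between the separate, relaxed molecules of the two sides at ωB97X-D/def2-TZVP//B3LYP-D3(BJ)/def2-SVP in the gas phase.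

Back to the barrier, and to the second question: how far does each single point lie from the level of the geometries? The levels come in the same order as before. Going from B3LYP-D3(BJ)/def2-SVP to M06-2X/def2-TZVP//B3LYP-D3(BJ)/def2-SVP, in electronic energy in the gas phase, raises the barrier, counted from the separated molecules, by 4.7 kcal/mol. Next, going from B3LYP-D3(BJ)/def2-SVP to ωB97M-V/def2-TZVP//B3LYP-D3(BJ)/def2-SVP, in electronic energy in the gas phase, raises the barrier, counted from the separated molecules, by 4.8 kcal/mol. Then, going from B3LYP-D3(BJ)/def2-SVP to ωB97X-D/6-311+G(d,p)//B3LYP-D3(BJ)/def2-SVP, in electronic energy in the gas phase, raises the barrier, counted from the separated molecules, by 4.8 kcal/mol. Finally, going from B3LYP-D3(BJ)/def2-SVP to ωB97X-D/def2-TZVP//B3LYP-D3(BJ)/def2-SVP, in electronic energy in the gas phase, raises the barrier, counted from the separated molecules, by 5.8 kcal/mol.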